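`C=[C:3](C)[O:4]/[C:9](O)=[N:8]/O`

Four atoms make up the ring in which the bonds change at the saddle point: C3, O4, C9 and N8, in the reaction drawn as `C=[C:3](C)[O:4]/[C:9](O)=[N:8]/O>>C=[C:3](C)[N:8](O)[C:9](O)=[O:4]`. The class of this step gathers steps that start from one molecule, drawn from two public data sets and recomputed at one level, in each of which, as here, a carbon-nitrogen bond forms, a carbon-oxygen bond breaks, a carbon-oxygen single bond becomes a double bond and a carbon-nitrogen double bond becomes a single bond. In the steps of one class the same bonds change and the same ones share an atom; the members have at most 9 non-hydrogen atoms.

Reading the left-hand structure the way I read any starting material, I see one small open-chain molecule. Neither structure carries a formal charge. C3 is the inner carbon of an isopropenyl group: it carries a methyl group, a double bond to a methylene end, and O4. O4 is the ether oxygen bridging C3 and C9. C9 holds a hydroxyl group of its own and a double bond to N8, and N8 carries another hydroxyl group. The isopropenyl group changes its point of attachment from oxygen to nitrogen: C3-N8 forms and C3-O4 breaks. C9-O4 rises to a double bond, and C9-N8 drops to a single bond. What is new in the product is a nitrogen with three groups on it: N8 bears the isopropenyl group, its hydroxyl group and C9. C9 now bears O4 as a carbonyl oxygen beside its hydroxyl group.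

The two barriers told here count from the minimum at the reactant end of the path; in this class one molecule passes through the saddle point; all at B3LYP-D3(BJ)/def2-SVP, geometries and harmonic frequencies too, as an ideal gas at 298.15 K and 1 atm. To reach a free energy of activation the electronic barrier is corrected for zero-point energy, for thermal enthalpy and, through minus the temperature times its change, for entropy. The electronic barrier of this step, 44.6 kcal/mol, becomes 43.6 kcal/mol in free energy: the correction amounts to -1.0 kcal/mol. 46 of this class's steps give a median correction of -1.9 kcal/mol; their middle four fifths span -3.6 kcal/mol to -0.4 kcal/mol; the step told here lies inside that range. A margin of 1.7 kcal/mol around the electronic barrier less 1.9 kcal/mol took in at least four in five of these steps: keep it for a further step. Here: 42.7 kcal/mol with the median correction, 43.6 kcal/mol by the calculation: 0.9 kcal/mol apart, inside the margin.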